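What barrier does the step `[C@@H]1([CH:10]=[O:7])[C@@](C)(CCC=C(C)C)O1.[CH:9](/[N:8]1CCC[C@H]1[C:4](=O)[OH:5])=[CH:6]/C>>[C@]1(O[C@@H]1[C@H:10]([C@H:6](C)/[CH:9]=[N+:8]1/CCC[C@H]1[C:4](=O)[O-:5])[OH:7])(CCC=C(C)C)C` have, and how long are C10-C6 and O7-H5 at its transition state?

On seeing the structures the forecaster thought that the enamine carbon C6 would attack the aldehyde carbon C10 and that H5 would move from O5 to O7 in one concerted act. It reasoned that charge separation would be poorly supported in the gas phase. The forecaster argued that a bare alkoxide and iminium pair would be very costly, so the proton should stay closely involved as C10-C6 formed. The forecaster expected the acid to activate the carbonyl strongly through a weak contact with O7 that tightened as the two partners closed in. The forecaster reasoned that the epoxide oxygen would make C10 more electrophilic by inductive withdrawal. It judged that the enamine would be electron-rich and that its cis geometry would raise its energy somewhat. The forecaster concluded that the contact with the acid and the attraction between two fairly large partners should offset much of the cost of the step. The forecaster expected C10-C6 to be advanced but incomplete at the saddle point. It reasoned that an alkoxide-like oxygen would be much more basic than a carboxylate and that O7 would pull the proton strongly. The forecaster therefore expected a shared proton and a short O7-H5 distance.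

Now the structures as drawn. C10 bears O7 in an aldehyde group beside an epoxide ring. C9-C6 is a double bond, with N8 on C9 and a methyl group on C6. N8 sits in a ring that also bears the acid group, whose O5 carries H5. In the product C10 and C6 are bonded, O7 carries the former H5, and O5 belongs to a carboxylate group. C9-C6 turns into a single bond, N8-C9 becomes a double bond, and C10-O7 becomes a single bond.

The drawing shows an addition of a proline enamine to an aldehyde.

Gas-phase electronic energy is meant, counted from the separate molecules.

Behind both energies and geometries stands a neural network potential, OrbMol v2.

The step has a barrier that comes to 5.5 kcal/mol. The blind forecast of 4.0 kcal/mol for the barrier lies 1.5 kcal/mol under the calculated value. The two sides differ by a -10.4 kcal/mol reaction energy between the isolated, relaxed molecules of both sides. The barrier comes from one starting conformer.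

Next comes the transition state itself. The bond orders are of Wiberg's kind, taken from GFN2-xTB. The bonds that form and break carry a C10-C6 bond order of 0.40 at the saddle point, an O7-H5 bond order of 0.15 and an H5-O5 bond order of 0.69. The enamine unit shows a C9-C6 bond order of 1.38 and an N8-C9 bond order of 1.38. The two carbon-oxygen bonds at the reacting groups show a C10-O7 bond order of 1.46 and an O5-C4 bond order of 1.24.

The new carbon-carbon bond comes with C10-C6 at 2.00 Å in the transition state. The forecast of 2.02 Å for C10-C6 is 0.02 Å longer than the calculated value. The product shows a C10-C6 distance of 1.56 Å at the product end.

The acid group has H5-O5 of length 0.98 Å at the reactant end and H5-O5 measuring 1.03 Å at the transition state. The new bond to the proton appears in the product with an O7-H5 distance of 0.99 Å at the product end. The saddle point has O7-H5 at 1.49 Å at the saddle. The guess of 1.25 Å for O7-H5 is 0.24 Å shorter than the calculated value. The potential imitates ωB97M-V in def2-TZVPD. One shift fitted to DFT on like steps lowered the energy of the saddle point by three tenths of a kcal/mol. Zero-point energy is left out of the electronic energies, and a hydrogen moves in this step.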